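`Fc1c(F)c(F)c([C@@:9]23[CH:11]=[CH:3][C@@H:8]([CH:7]=[CH:5]2)[CH2:10][CH2:4]3)c(F)c1F`

The bonds that have to break are C9-C4 and C8-C10, in the reaction `Fc1c(F)c(F)c([C@@:9]23[CH:11]=[CH:3][C@@H:8]([CH:7]=[CH:5]2)[CH2:10][CH2:4]3)c(F)c1F>>Fc1c(F)c(F)c(-[c:9]2[cH:11][cH:3][cH:8][cH:7][cH:5]2)c(F)c1F.[CH2:10]=[CH2:4]`. As drawn, from left to right, this step is a retro-Diels-Alder loss of an alkene from a bicyclooctadiene to an arene. The reactant, `Fc1c(F)c(F)c([C@:9]23[CH:5]=[CH:7][C@H:8]([CH:3]=[CH:11]2)[CH2:10][CH2:4]3)c(F)c1F`, has a bicyclic core of eight carbon atoms with C9 and C8 as its two bridgeheads. Three bridges link these two atoms: C11 and C3, drawn with a double bond between them; C5 and C7, likewise drawn with a double bond; and two methylene groups, C4 and C10, joined by a single bond. C9 carries a pentafluorophenyl group, a benzene ring with a fluorine atom on each of its five remaining positions. C9 has four carbon partners: C11, C5, C4 and a ring carbon of that group. C8 has three carbon partners, C3, C7 and C10, and one hydrogen. Each of C11, C3, C7 and C5 carries one hydrogen. One product, `Fc1c(F)c(F)c(-[c:9]2[cH:11][cH:3][cH:8][cH:7][cH:5]2)c(F)c1F`, consists of two six-membered arene rings joined by a single bond: the pentafluorophenyl ring and a phenyl ring made up of C9, C11, C3, C8, C7 and C5. The other product, `[CH2:10]=[CH2:4]`, is ethene, built from C10 and C4 with their four hydrogens. C10-C4 rises to a double bond. C9-C11, C9-C5, C3-C8 and C8-C7, drawn single in the reactant, gain double-bond character as bonds of the new arene ring. C11-C3 and C7-C5, drawn double in the reactant, are bonds of that ring in the product. The drawing shows no bond between two atoms that were unbonded in the reactant. By reaction energy is meant the difference between the separate, relaxed molecules of the two sides; one set of geometries, optimised at B3LYP-D3(BJ)/def2-SVP, serves both levels; the energies are electronic, in the gas phase. For this step the calculation gives a reaction energy of -16.2 kcal/mol at B3LYP/def2-SVP and of -7.6 kcal/mol at B3LYP-D3(BJ)/def2-SVP: a shift of +8.6 kcal/mol. Among the 149 steps counted for this class, the shift has its median at +8.0 kcal/mol; +7.2 kcal/mol to +9.4 kcal/mol holds eight of ten; among those counted, this step lies inside that span. As to a further step of the class, the class's rule gives its reaction energy at B3LYP-D3(BJ)/def2-SVP as the one at B3LYP/def2-SVP plus 8.0 kcal/mol, give or take 1.4 kcal/mol, as far as that span reaches from the median; such a margin covers the move from one level to the other and says nothing of the error left at the second. Applied to this step, the rule turns -16.2 kcal/mol into -8.2 kcal/mol (plus 8.0 kcal/mol); at B3LYP-D3(BJ)/def2-SVP the calculation gives -7.6 kcal/mol; the difference, 0.6 kcal/mol, is inside the margin.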